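The ring of `C[C:2]1(C)[N:9]=[N:6][C:1](CC(F)(F)F)(CC(F)(F)F)[S:3]1` carries two methyl groups on C2 and two trifluoroethyl groups on C1, and each trifluoroethyl group joins C1 through its methylene carbon. The products as drawn are `C[C:2](C)=[S+:3][C-:1](CC(F)(F)F)CC(F)(F)F` and `[N:9]#[N:6]`. As drawn, from left to right, this step is a loss of dinitrogen from a 2,5-dihydro-1,3,4-thiadiazole to a reactive thiocarbonyl ylide, which goes on to a thiirane in the Barton-Kellogg olefination. The reactant is a five-membered ring, with the atoms in the order C2, N9, N6, C1, S3. N9 and N6 are joined by a double bond, N9 is bonded to C2, and N6 is bonded to C1. S3 closes the ring, with one bond to C1 and one to C2. Each ring carbon thus has four bonds to atoms other than hydrogen: C2 to S3, N9 and two methyl carbons, and C1 to S3, N6 and two methylene carbons. Two bonds break in this step, C2-N9 and N6-C1, and both nitrogen atoms are released from the ring as one molecule. N9-N6 rises to a triple bond in neutral dinitrogen. The remaining fragment is an open chain in which S3 links C2 and C1. C2-S3 rises to a double bond, and S3 now bears a formal positive charge. C1 now bears a formal negative charge and three bonds, one to S3 and one to each methylene carbon. The two barriers are taken from the reactant at its lowest located minimum; one level serves throughout, B3LYP-D3(BJ)/def2-SVP in the gas phase, for geometries and harmonic frequencies too; in this class one molecule passes through the saddle point. To the electronic barrier is added the change in zero-point energy, the energy that a molecule's vibrations keep even at absolute zero. On this step a correction of -2.4 kcal/mol links the electronic barrier, 27.9 kcal/mol, to the barrier with zero-point energy, 25.5 kcal/mol. The corrections of 36 counted steps of the class have a median of -2.5 kcal/mol; four fifths lie from -2.8 kcal/mol to -2.3 kcal/mol; the step told here lies inside that range. For a further step of the class: its electronic barrier less 2.5 kcal/mol, margin 0.3 kcal/mol: enough in at least four of five counted steps. Checked on this step itself: 25.4 kcal/mol from the rule, 25.5 kcal/mol from the calculation, a distance of 0.1 kcal/mol, inside the margin.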